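`[Au+:5]<-1(<-[P:4](C2CCCCC2)(C2CCCCC2)C2CCCCC2)<-[CH:6]#[C:3]1CN[C:2](=[O:1])C1CC[C@@H](O)C=1CC`

Same on both sides of this step: the five-membered carbon ring with its ethyl and hydroxyl groups, the stereocentre that carries that hydroxyl, the methylene between C3 and the amide nitrogen, and the bond P4-Au5. You asked what actually moves, and that list clears away everything that stays put. Here is the step: `[Au+:5]<-1(<-[P:4](C2CCCCC2)(C2CCCCC2)C2CCCCC2)<-[CH:6]#[C:3]1CN[C:2](=[O:1])C1CC[C@@H](O)C=1CC>>[Au:5](<-[P:4](C1CCCCC1)(C1CCCCC1)C1CCCCC1)/[CH:6]=[C:3]1/[O:1][C:2](C2=C(CC)[C@@H](CC2)O)=[NH+]C1`. The source of both energies and geometries is OrbMol v2 (a neural network potential).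

Now read the left side. Au5 holds the alkyne C6-C3 side-on, with a hydrogen on C6 and the methylene on C3. At the start Au5 holds tricyclohexylphosphine. The amide sits at the far end of that methylene: its nitrogen carries a hydrogen, and C2 joins O1 and the carbon ring. What happens here is the attack of an amide oxygen on an alkyne bound to gold. By the drawing, C3-O1 forms while Au5-C3 breaks.

Read the right side next. C3, O1, C2, the nitrogen and the methylene now form a five-membered ring, C6 hangs outside that ring on C3, and Au5 sits on C6 alone, beside its hydrogen. The drawing puts the positive charge on the nitrogen. The whole is a singly charged cation, treated without a counterion.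

The drawing leaves a few things open. How far apart are C3 and O1 when the system crosses the top of the barrier? At the top of the barrier C3-O1 is 2.14 Å, in the final form 1.46 Å. How far has Au5 moved off C3 by then? Au5-C3 passes from 2.30 Å through 2.68 Å at the top of the barrier to 3.01 Å. Does Au5 tighten onto C6 along the way? At the top of the barrier Au5-C6 measures 2.13 Å; it is 2.26 Å in the starting form and 2.06 Å in the final form. What happens to the alkyne C6-C3? C6-C3 moves from 1.22 Å through 1.24 Å at the top of the barrier to 1.31 Å. And to the bond O1-C2? In the starting form O1-C2 is 1.23 Å, at the top of the barrier 1.23 Å, in the final form 1.30 Å. What about the angle at Au5? The angle P4-Au5-C6 is 176° at the top of the barrier and 178° in the final form.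

Finally, what does the step cost? OrbMol v2 imitates ωB97M-V/def2-TZVPD, and a small network trained at that level on similar steps corrected its electronic energies. Zero-point energy is left out of the electronic energies. Barriers are counted from the starting minimum, as gas-phase electronic energy, unless said otherwise. The path runs through a saddle point 15.7 kcal/mol above the start in electronic energy. A single initial conformer stands behind the barrier. The end state faces 17.8 kcal/mol in electronic energy for the reverse step. The end lies 2.1 kcal/mol below the start in electronic energy. The thermal terms were taken from the potential without the correction. The forward climb costs 15.3 kcal/mol as the free energy of activation at 298 K and one atmosphere (Grimme's treatment of low modes). In free energy at 298 K, end minus start is -0.8 kcal/mol. The earlier and later steps of the cycle were left out.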